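In `C[C:6](C)=[CH:8]/[C:2](N)=[CH:9]\O>>C[C:6]1(C)[CH:8]=[C:2](N)[C@@H:9]1O`, C6 bears two methyl groups and no hydrogen, and its double bond runs to C8, a carbon with one hydrogen. C8 is joined by a single bond to C2, which bears an amino group, and C2 is double-bonded to C9, which bears one hydrogen and a hydroxyl group. The reactant is an open-chain conjugated diene, with nitrogen and oxygen on the two carbons of the same double bond and the two methyl groups at the opposite terminus. The class of this step gathers steps that start from one molecule, drawn from a public data set and recomputed alike, in each of which, as here, a carbon-carbon bond forms, a carbon-carbon single bond becomes a double bond and two carbon-carbon double bonds become single bonds. The sorting looks at the changing bonds and at which of them share an atom, at nothing beyond in the molecule; the members hold up to 10 non-hydrogen atoms. The termini of the diene are C6 and C9, and these two carbons are the ones that join. The bond C6-C9 forms. C6-C8 drops to a single bond, C2-C9 drops to a single bond, and C2-C8 rises to a double bond. At the saddle point the reacting atoms C6, C8, C2 and C9 form a ring of four atoms. The product `C[C:6]1(C)[CH:8]=[C:2](N)[C@@H:9]1O` is a cyclobutene in which C6 is a ring carbon bearing two methyl groups, C2 bears the amino group on the ring double bond, C8 bears its one hydrogen, and C9 is a stereocentre bearing hydrogen and the hydroxyl group. Counted from the minimum at the reactant end of the path: electronic energies, gas phase, geometries from B3LYP-D3(BJ)/def2-SVP throughout. At B3LYP/def2-SVP this step's barrier is 48.1 kcal/mol, at B3LYP-D3(BJ)/def2-SVP 47.3 kcal/mol: a move by -0.8 kcal/mol. For that change the class's median is -0.5 kcal/mol over 388 steps computed alike; eight of ten lie between -1.2 kcal/mol and +0.1 kcal/mol; this step lies inside that span. In the median the class hardly moves, by -0.5 kcal/mol: what matters is the allowance; take the barrier at B3LYP/def2-SVP of a next step computed alike and add the median of its class; the barrier at B3LYP-D3(BJ)/def2-SVP should lie within 0.7 kcal/mol of that: eight of ten or more of the counted steps lay inside. Taken as it is, this step's barrier at B3LYP/def2-SVP misses the one at B3LYP-D3(BJ)/def2-SVP by 0.8 kcal/mol; once the median is added the distance is 0.3 kcal/mol (the sum: 47.6 kcal/mol): within the allowance. This step is itself among the 388 steps counted.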